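What bonds have to be made and broken in `[CH3:9][OH:5].CC(C)(OC(F)(F)F)[CH:1]=[O:4]>>[CH2:9]=[O:5].CC(C)(OC(F)(F)F)[CH2:1][OH:4]`?

Two bonds have to form, H9-C1 and H5-O4, and two have to break, H9-C9 and O5-H5. As drawn, from left to right, this step is an uncatalysed transfer of two hydrogens from an alcohol to a carbonyl group. Take the left side of the arrow one molecule at a time. The alcohol is methanol, `[CH3:9][OH:5]`. Its carbon C9 carries three hydrogens, one of them H9, and a single bond to its oxygen O5, and O5 carries H5. The carbonyl partner is an aldehyde, `CC(C)([CH:1]=[O:4])OC(F)(F)F`. Its carbon C1 bears one hydrogen and a double bond to O4, and O4 has C1 as its sole neighbour. The third bond of C1 runs to a carbon that holds two methyl groups and an oxygen, and that oxygen leads on to a trifluoromethyl group.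

Now trace the two hydrogens. H9 passes from carbon to carbon: the H9-C9 bond breaks and the H9-C1 bond forms. H5 passes from oxygen to oxygen: the O5-H5 bond breaks and the H5-O4 bond forms. The atoms that give up the hydrogens, C9 and O5, are neighbours, and the atoms that take them up, C1 and O4, are neighbours too. C9-O5 rises to a double bond, and C1-O4 drops to a single bond. Methanol has become formaldehyde, `[CH2:9]=[O:5]`, with two hydrogens on C9 and none on O5. The aldehyde has become the alcohol `CC(C)([CH2:1][OH:4])OC(F)(F)F`, in which C1 bears the former H9 beside its own hydrogen and O4 bears the former H5.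

Gas phase, electronic energies, barriers from the separated molecules; the geometries come from B3LYP-D3(BJ)/def2-SVP. This step's barrier reads 19.5 kcal/mol at B3LYP-D3(BJ)/def2-SVP and 28.9 kcal/mol at ωB97M-V/def2-TZVP, a move by +9.4 kcal/mol. For that change the class's median is +9.2 kcal/mol over 123 steps computed alike; eight of ten lie between +8.6 kcal/mol and +10.0 kcal/mol; this step lies inside that span. In eight of ten or more of these steps the class's median, added to the barrier at B3LYP-D3(BJ)/def2-SVP, gave the barrier at ωB97M-V/def2-TZVP to within 0.8 kcal/mol: on a next step of the class computed alike allow for that much. For this step the sum is 28.7 kcal/mol and the barrier at ωB97M-V/def2-TZVP 28.9 kcal/mol: 0.2 kcal/mol apart, within the allowance; taken as it is, the barrier at B3LYP-D3(BJ)/def2-SVP misses that at ωB97M-V/def2-TZVP by 9.4 kcal/mol; this step is one of the 123 steps counted.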